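`FC(F)(F)O[C@H:7]1[CH2:3][C:4](c2ccccc2)=[N:1]1>>FC(F)(F)O/[CH:7]=[N:1]/[C:4](c1ccccc1)=[CH2:3]`

`N#CC[C@H:7]1[CH2:3][C:4](c2ccccc2)=[N:1]1>>N#CC/[CH:7]=[N:1]/[C:4](c1ccccc1)=[CH2:3]`

As drawn, from left to right, either reaction is a four-electron ring opening of a 1-azetine.

The single change between the two structures is the group on C7: a trifluoromethoxy group in the trifluoromethoxy member, a cyanomethyl group in the cyanomethyl member. In the trifluoromethoxy member, an oxygen atom joins C7 to the trifluoromethyl unit; in the cyanomethyl member, a methylene carbon joins C7 to the cyano group. The rest of the drawing is common to both. Each reactant is a four-membered ring running N1, C4, C3, C7 and back to N1. C4 bears a phenyl ring and is double-bonded to N1, C3 is the methylene carbon of the ring, and C7 is a stereocentre bearing one hydrogen and the varied group. In both reactions, C3-C7 breaks and the ring opens there; no new bond forms between atoms that were apart. C3-C4 rises to a double bond, N1-C7 rises to a double bond, and C4-N1 drops to a single bond. The varied group thus sits directly on a reacting atom: C7 is one end of the breaking bond, and it is also an atom of N1-C7. Each product is an open chain running C3, C4, N1, C7, with a terminal methylene at C3, the phenyl ring on C4 and the varied group on C7.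

Gaps of 1.0 kcal/mol or less are left uncalled; both members' barriers are counted from the reactant at its lowest located minimum; no structure is optimised anew for the other kind of energy: geometries and harmonic frequencies are those of B3LYP-D3(BJ)/def2-SVP; every barrier below is computed at B3LYP-D3(BJ)/def2-SVP in the gas phase; the free energies are for 298.15 K, each molecule taken as an ideal gas at 1 atm.

The barriers in electronic energy are 27.1 kcal/mol for the trifluoromethoxy member and 34.2 kcal/mol for the cyanomethyl member; the gap is 7.1 kcal/mol, and the lower barrier is the trifluoromethoxy member's.

For the trifluoromethoxy member the barrier in free energy is 26.3 kcal/mol, for the cyanomethyl member it is 31.8 kcal/mol; the gap is 5.5 kcal/mol, and the lower barrier is the trifluoromethoxy member's.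

Going from electronic energy to free energy, the barrier of the trifluoromethoxy member moves by -0.8 kcal/mol, that of the cyanomethyl member by -2.4 kcal/mol; the cyanomethyl member's barrier less the trifluoromethoxy member's makes a gap of +7.1 kcal/mol before the change and of +5.5 kcal/mol after, a move of 1.6 kcal/mol.

Among 399 counted pairs that 336 reactions of the class form, by size, the median move is 1.6 kcal/mol for a barrier and 0.3 kcal/mol for a gap, and eight gaps of ten move by 0.7 kcal/mol or less; counted over the 266 pairs whose gap is called in electronic energy: the same order in free energy in 251, the other order in none, too close to call in 15; this pair is among those counted.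

Should a further pair of this class come up, the gap in free energy is usually found within 0.7 kcal/mol of the gap in electronic energy; a single barrier is another matter: its median move, 1.6 kcal/mol, is at least twice the gap's, 0.3 kcal/mol; what is counted is how the change of the kind of energy carries through a pair, not the error of the harmonic treatment.

For this pair the gap's move is 1.6 kcal/mol: beyond the 0.7 kcal/mol of eight in ten; and the order stands: the lower barrier is the trifluoromethoxy member's in electronic energy and in free energy.

How often such an estimate holds was counted on some computed cases of the class; for further cases it may hold less often.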